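`CC(C)[C:1]#[N+:8][O-:4].CO/[CH:3]=[CH:5]/C>>CO[C@H:3]1[C:1](C(C)C)=[N:8][O:4][C@@H:5]1C`

`CC(C)[C:1]#[N+:8][O-:4].C/[CH:3]=[CH:5]/C>>CC(C)[C:1]1=[N:8][O:4][C@H:5](C)[C@H:3]1C`

The two reactions shown share their class: either one, taken from left to right as drawn, is a 1,3-dipolar cycloaddition of a nitrile oxide to an alkene.

In the methoxy member and the methyl member alike, the left-hand side holds the same nitrile oxide, a linear chain of C1, N8 and O4 with an isopropyl group on C1, a positive formal charge on N8 and a negative one on O4. Its partner is an alkene whose double bond joins C3 and C5, and C5 carries a methyl group in both members. The right-hand side of each reaction is a single molecule, built on a five-membered ring of C1, N8, O4, C5 and C3. That ring contains two bonds absent from the left-hand side: C1-C3 and O4-C5 are new. No bond is lost outright. C3-C5 drops to a single bond, C1-N8 is drawn triple on the left and double on the right, and the formal charges on N8 and O4 are gone. The one group that is changed stands on C3: a methoxy group, bonded through its oxygen, in the methoxy member, and a methyl group in the methyl member. C3 is itself an atom whose bonds change. The group therefore sits directly on such an atom on both sides, on an alkene carbon on the left and on a ring carbon bonded to C1 and C5 on the right.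

Reactants and products keep their gas-phase structures, and the solvent model is applied to these in a single-point calculation; the level B3LYP-D3(BJ)/def2-SVP and electronic energy are common to the four reaction energies; for both members the reaction energy is taken between the separate, relaxed molecules of the two sides, right-hand side less left-hand side; reaction energies are ranked with their signs, the more negative being the lower, and not ranked at 1.0 kcal/mol or less apart.

For the reaction energy in the gas phase the calculation returns -40.0 kcal/mol for the methoxy member and -43.2 kcal/mol for the methyl member; the methyl member's reaction energy is the lower of the two, by 3.2 kcal/mol.

In a conductor-like polarizable continuum model of toluene, -39.5 kcal/mol is computed as the reaction energy of the methoxy member, -43.3 kcal/mol as that of the methyl member; the difference comes to 3.8 kcal/mol, and the lower value belongs to the methyl member.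

The difference, the methyl member's reaction energy less the methoxy member's, is what a formal exchange would cost or give: the methyl member's reaction forwards together with the methoxy member's backwards.

The step from the gas phase to the conductor-like model of toluene changes the reaction energy of the methoxy member by +0.5 kcal/mol and that of the methyl member by -0.1 kcal/mol: the difference goes from -3.2 kcal/mol to -3.8 kcal/mol, a change of 0.6 kcal/mol.

Within the class (865 counted pairs from 961 reactions), signs aside, the median is 0.4 kcal/mol for a reaction energy's shift and 0.3 kcal/mol for a difference's change, and 0.7 kcal/mol bounds the change in eight pairs out of ten; a lower member is named in the gas phase in 624 pairs; in the conductor-like model of toluene that member stays lower in 589, gives way in none, and the call is too close in 35; this pair is part of that count.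

In the case of one more pair from this class, take the difference as it stands in the gas phase and use that value in the conductor-like model of toluene: eight pairs out of ten stay within 0.7 kcal/mol; in 589 of the 624 ranked pairs the lower member stays the same; one reaction energy alone shifts by 0.4 kcal/mol in the median, more than the 0.3 kcal/mol of a difference but short of double; whether the continuum model is right in itself, these counts do not say.

Held against that rule, this pair's difference changes by 0.6 kcal/mol, within the rule's 0.7 kcal/mol; the methyl member stays the lower member, in the gas phase and in the conductor-like model of toluene.

How often such an estimate holds was counted on some computed cases of the class; for further cases it may hold less often.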